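`[CH3:7][OH:6].CC(=O)OC[C:5](C(F)(F)F)=[O:8]>>[CH2:7]=[O:6].CC(=O)OC[C@@H:5](C(F)(F)F)[OH:8]`

`[CH3:7][OH:6].FC(F)(F)[C:5](C1OCCO1)=[O:8]>>[CH2:7]=[O:6].FC(F)(F)[C@H:5](C1OCCO1)[OH:8]`

The two reactions drawn here belong to one class: read from left to right, each is an uncatalysed transfer of two hydrogens from an alcohol to a carbonyl group.

What stays the same in both reactions is the alcohol, methanol, and the core of its partner, a ketone whose carbonyl carbon C5 is double-bonded to O8 and carries a trifluoromethyl group. In the acetoxymethyl member and in the 1,3-dioxolan-2-yl member, methanol gives up H6 from O6 and H7 from C7: H7-C7 and O6-H6 break, while H7-C5 and H6-O8 form. C7-O6 rises to a double bond, and C5-O8 drops to a single bond. The one group that is changed is the second substituent on C5, the atom at which H7-C5 forms. In the acetoxymethyl member, that substituent joins C5 through a methylene carbon, which is also bonded to the single-bonded oxygen of an acetate ester. In the 1,3-dioxolan-2-yl member, C5 is bonded directly to the ring carbon that stands between two oxygens. This ring has five members, three carbons and two oxygens. The products of each member are formaldehyde, holding C7 and O6, and a secondary alcohol in which C5 carries the former H7, the hydroxyl oxygen O8 with the former H6, the trifluoromethyl group and the changed substituent.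

Both members' barriers are counted from the separated molecules; each structure is the one optimised in the gas phase, and the solvent model is laid on it by a single point; every barrier below is an electronic energy at B3LYP-D3(BJ)/def2-SVP; at 1.0 kcal/mol or less a gap counts as too close to call.

For the acetoxymethyl member the barrier in the gas phase is 15.7 kcal/mol, for the 1,3-dioxolan-2-yl member it is 13.8 kcal/mol: the 1,3-dioxolan-2-yl member has the lower one, by 1.9 kcal/mol.

The acetoxymethyl member comes to a barrier of 17.8 kcal/mol in a conductor-like polarizable continuum model of toluene, the 1,3-dioxolan-2-yl member to one of 15.1 kcal/mol; between the two lies a gap of 2.7 kcal/mol, the 1,3-dioxolan-2-yl member being the lower.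

From the gas phase to the conductor-like model of toluene the acetoxymethyl member's barrier moves by +2.1 kcal/mol and the 1,3-dioxolan-2-yl member's by +1.3 kcal/mol; taken as the 1,3-dioxolan-2-yl member's barrier less the acetoxymethyl member's, the gap is -1.9 kcal/mol in the gas phase and -2.7 kcal/mol in the conductor-like model of toluene, a move of 0.8 kcal/mol.

Among 250 counted pairs that 226 reactions of the class form, the same change of medium moves a barrier by 1.4 kcal/mol in the median and a pair's gap by 0.2 kcal/mol, sizes without sign; eight of ten gaps move by 0.5 kcal/mol or less; counted over the 136 pairs whose gap is called in the gas phase: the same order in the conductor-like model of toluene in 121, the other order in none, too close to call in 15; this pair is one of those counted.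

If a further pair of this class is in question, take the gap in the gas phase as the estimate of the gap in the conductor-like model of toluene, usually to within 0.5 kcal/mol; against a gap's 0.2 kcal/mol, a barrier's own median move is 1.4 kcal/mol: twice as much or more; what is counted is how the change of medium carries through a pair, not the error of the continuum model.

The gap of this pair moves by 0.8 kcal/mol, which lies beyond the 0.5 kcal/mol of eight in ten; the pair's order holds: the 1,3-dioxolan-2-yl member has the lower barrier in the gas phase and in the conductor-like model of toluene.

How often such an estimate holds was counted on some computed cases of the class; for further cases it may hold less often.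

Outside that comparison, on the same geometries, the more reliable ωB97M-V/def2-TZVP gives gas-phase barriers of 25.4 kcal/mol for the acetoxymethyl member and 23.6 kcal/mol for the 1,3-dioxolan-2-yl member.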